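In `CS/[CH:3]=[CH:1]/[CH:7]=[CH2:8]` a methylthio group sits on the terminal carbon C3 of a four-carbon chain that runs through C1 and C7 to the methylene end C8. In `C1CC1[CH:4]=[O:6]` the carbonyl carbon C4 bears a cyclopropyl group and a hydrogen, and O6 is its double-bond partner. The new bonds C8-C4 and C3-O6 form, so a six-membered ring with one oxygen closes in `CS[C@H]1C=CC[C@@H](C2CC2)O1`. The reacting atoms form a ring of six at the endo transition state.

From the structures the forecaster reasoned that a plain aldehyde would need a moderately activated climb when no acid helps it. It reasoned that the sulfur substituent should ease the climb, while the carbonyl group would be a more reluctant partner than an alkene. The forecaster expected a clear release of energy, since two pi bonds would be traded for two sigma bonds. It thought that this release should stay behind that of an all-carbon ring closure, because the carbonyl pi bond was judged to be strong.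

A convention comes before any number: unless something else is named, an energy here is an electronic energy at ωB97M-V/def2-TZVP on geometries from B3LYP-D3(BJ)/def2-SVP in the gas phase, and a barrier is counted from the separated molecules. For this saddle point the calculation finds a barrier of 23.8 kcal/mol in electronic energy above the separated molecules at ωB97M-V/def2-TZVP//B3LYP-D3(BJ)/def2-SVP in the gas phase. On the height of the climb, the blind forecast of 22.0 kcal/mol for the barrier in electronic energy above the separated molecules at ωB97M-V/def2-TZVP//B3LYP-D3(BJ)/def2-SVP in the gas phase lies 1.8 kcal/mol under the calculated value and counts as a hit. The ring closure itself has a reaction energy in electronic energy between the separate, relaxed molecules of the two sides at ωB97M-V/def2-TZVP//B3LYP-D3(BJ)/def2-SVP in the gas phase that comes to -24.2 kcal/mol. The blind forecast of -21.0 kcal/mol for the reaction energy in electronic energy between the separate, relaxed molecules of the two sides at ωB97M-V/def2-TZVP//B3LYP-D3(BJ)/def2-SVP in the gas phase lies 3.2 kcal/mol over the calculated value.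

The same saddle point carries other numbers once the kind of energy changes. With vibrations at rest included, going from electronic energy to electronic energy with zero-point energy at B3LYP-D3(BJ)/def2-SVP in the gas phase raises the barrier, counted from the separated molecules, by 2.0 kcal/mol. One kind further, going from electronic energy to enthalpy at B3LYP-D3(BJ)/def2-SVP in the gas phase moves the barrier, counted from the separated molecules, by 0.9 kcal/mol, which counts as about the same. The free energy of activation is the difference in free energy between the transition state and the chosen starting point, thermal and entropic terms included, and it is the quantity that enters a rate expression. In the harmonic treatment the computed value is a barrier of 39.6 kcal/mol in free energy (harmonic, 1 atm) above the separated molecules at ωB97M-V/def2-TZVP//B3LYP-D3(BJ)/def2-SVP in the gas phase. Changing the standard state leaves a barrier of 37.7 kcal/mol in free energy (harmonic, 1 M) above the separated molecules at ωB97M-V/def2-TZVP//B3LYP-D3(BJ)/def2-SVP in the gas phase. With the low modes treated after Grimme the result is a barrier of 38.0 kcal/mol in free energy (low modes after Grimme, 1 M) above the separated molecules at ωB97M-V/def2-TZVP//B3LYP-D3(BJ)/def2-SVP in the gas phase.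

From where is the barrier counted? Taking the other starting point yields a barrier of 27.6 kcal/mol in electronic energy above the complex of the two partners at ωB97M-V/def2-TZVP//B3LYP-D3(BJ)/def2-SVP in the gas phase.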